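Which bonds have to be made and broken in `[CH:9]#[N+:2][CH2-:1].Fc1ccccc1[C:5]#[CH:8]>>Fc1ccccc1[C:5]1=[CH:8][CH:9]=[N:2][CH2:1]1`?

The step drawn here, read from left to right, is a 1,3-dipolar cycloaddition of a nitrile ylide to an alkyne.

Two bonds have to be made, C9-C8 and C1-C5, and none has to break. Let us take the left side atom by atom. The nitrile ylide `[CH:9]#[N+:2][CH2-:1]` is a chain of three heavy atoms. C9 carries one hydrogen and is triple-bonded to N2, which bears a formal positive charge. N2 is single-bonded to C1, a methylene carbon with a formal negative charge. The alkyne `[CH:8]#[C:5]c1ccccc1F` has its triple bond between C5 and C8. C8 carries one hydrogen, and C5 is attached to a benzene ring. On that benzene ring, a fluorine atom stands on the carbon next to the one that bears C5. On the right stands one neutral molecule, `Fc1ccccc1[C:5]1=[CH:8][CH:9]=[N:2][CH2:1]1`, with no formal charges left. It contains a new five-membered ring of four carbons and one nitrogen. In that ring, C8-C5 is a double bond, and the carbon-nitrogen triple bond of the ylide has become a double bond. C1 is now a methylene carbon linking N2 and C5.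

The geometries come from B3LYP-D3(BJ)/def2-SVP and stay the same at both levels; a reaction energy is the difference between the separate, relaxed molecules of the two sides; the comparison is of electronic energies in the gas phase. From B3LYP-D3(BJ)/def2-SVP to ωB97M-V/def2-TZVP this step's reaction energy goes from -94.7 kcal/mol to -96.7 kcal/mol: the reaction energy shifts by -2.0 kcal/mol. Among the 296 steps counted for this class, the same change of level shifts the reaction energy by -2.9 kcal/mol in the median, by -4.5 kcal/mol to -2.2 kcal/mol in eight of ten; this step, one of those counted, lies over that span. For a further step in this class, the reaction energy at ωB97M-V/def2-TZVP is estimated as the one at B3LYP-D3(BJ)/def2-SVP less 2.9 kcal/mol, give or take 1.6 kcal/mol, as far as that span reaches from the median; the margin tells how well the one level can stand in for the other in this class, not how accurate either is. This step by the rule: -94.7 kcal/mol less 2.9 kcal/mol comes to -97.6 kcal/mol, where ωB97M-V/def2-TZVP gives -96.7 kcal/mol; the difference, 0.9 kcal/mol, is inside the margin; a step beyond the span's end nearer the median can still lie inside the margin, which is the span's longer side.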